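The bonds to be made in `C[CH:7]=[N+:3]=[N-:9].N#C[C:1]1=[CH:5]CCC1>>C[C@@H:7]1[N:3]=[N:9][C@@:1]2(C#N)CCC[C@@H:5]12` are C7-C5 and N9-C1, and none is to be broken. As drawn, from left to right, this step is a 1,3-dipolar cycloaddition of a diazo compound to an alkene. The diazo compound `C[CH:7]=[N+:3]=[N-:9]` is a chain of C7, N3 and N9: C7 carries a methyl group and one hydrogen, N3 is the central nitrogen with a formal positive charge, and N9 is the terminal nitrogen with a formal negative charge. The alkene `N#C[C:1]1=[CH:5]CCC1` is a five-membered carbocycle with its double bond between C1 and C5. C1 carries the cyano group, C5 carries one hydrogen, and three methylene groups complete the ring. The carbon end of the diazo compound, C7, bonds to C5, the alkene carbon that carries hydrogen. The nitrogen end, N9, bonds to C1, the alkene carbon that carries the cyano group. In the same step, C7-N3 drops to a single bond and C5-C1 drops to a single bond. N3-N9 is drawn double on both sides of the arrow. At the saddle point the reacting atoms C7, N3, N9, C1 and C5 form a ring of five atoms. The product `C[C@@H:7]1[N:3]=[N:9][C@@:1]2(C#N)CCC[C@@H:5]12` has a new five-membered ring with two adjacent nitrogens, fused to the carbocycle at C1 and C5, and the formal charges on N3 and N9 are gone. C7 now bears the methyl group and one hydrogen, C1 the cyano group, and C5 one hydrogen; all three are drawn as stereocentres. Geometries from B3LYP-D3(BJ)/def2-SVP; on them electronic energies in the gas phase, barriers from the separated molecules. +3.5 kcal/mol: by so much this step's barrier moves from B3LYP-D3(BJ)/def2-SVP, 6.6 kcal/mol, to ωB97M-V/def2-TZVP, 10.1 kcal/mol. For that change the class's median is +4.0 kcal/mol over 633 steps computed alike; eight of ten lie between +3.2 kcal/mol and +5.8 kcal/mol; this step lies inside that span. For a next step of this class computed alike: add the class's median to the barrier at B3LYP-D3(BJ)/def2-SVP and allow for 1.8 kcal/mol: so near the sum came to the barrier at ωB97M-V/def2-TZVP in eight of ten or more of these steps. On this step itself 6.6 kcal/mol with the median added gives 10.6 kcal/mol, 0.5 kcal/mol from the 10.1 kcal/mol at ωB97M-V/def2-TZVP: within that allowance.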